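Start with what is drawn. The first partner, `C/[CH:4]=[N:9]/[H]`, is an imine: C4 carries a methyl group and the hydrogen H4, and it is double-bonded to N9, which carries H9. The second partner, `[H]/[N:1]=[N:3]\N`, has a nitrogen-nitrogen double bond between N1 and N3; N1 bears one hydrogen and N3 bears an amino group. The products are `C[C:4]#[N:9]` and `N[NH:3][NH2:1]`. Reading across the arrow, both hydrogens of the imine unit move over to the other molecule. C4-H4 breaks and N3-H4 forms. N9-H9 breaks and N1-H9 forms. The carbon-nitrogen double bond becomes the triple bond of the nitrile, and the nitrogen-nitrogen double bond ends as a single bond. The reacting atoms C4, H4, N3, N1, H9 and N9 close a ring of six atoms at the transition state.

What would one expect from these structures alone? The forecaster reasoned that the two hydrogens are unlike each other. It thought that H9, sitting on nitrogen, is the more protic one and that N1 is the more basic place to receive it. It reasoned that H4 on carbon would move with more hydride character toward N3, and it thought that the amino group would reduce the basicity of N3. The forecaster concluded that N9-H9 would change before C4-H4. Both transfers were still expected to belong to one continuous passage over one saddle point, so the path should run in one stage. The forecaster judged that the making of the nitrile and the hydrogenation of the nitrogen-nitrogen double bond would roughly offset each other, so the transition state should be central. The forecaster thought that taking a hydrogen off the imine carbon inside such a ring would be costly, and it guessed the barrier on that reasoning.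

Now the path itself, with two conventions set down beforehand. For the energies, barriers are counted from the complex of the two partners; unless something else is named they are given in electronic energy, in the gas phase, at B3LYP-D3(BJ)/def2-SVP. For the bonds, bond orders are Wiberg bond orders in the IAO basis.

On the reactant side, the thing to look at is how close each hydrogen stands to its new nitrogen and what grip its old partner still has on it: 23% into the stretch of the path in which the bonds change, the electronic energy at B3LYP-D3(BJ)/def2-SVP in the gas phase stands at 18.8 kcal/mol above the complex of the two partners; N3-H4 is 1.74 Å long (bond order 0.08), N1-H9 is 1.65 Å long (0.13), C4-H4 is 1.09 Å long (0.84), N9-H9 is 1.05 Å long (0.78).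

Next, look at the top. The calculation finds a barrier in electronic energy above the complex of the two partners at B3LYP-D3(BJ)/def2-SVP in the gas phase that comes to 39.3 kcal/mol. Beside it stands a barrier in electronic energy above the complex of the two partners at ωB97M-V/def2-TZVP//B3LYP-D3(BJ)/def2-SVP in the gas phase that comes to 47.7 kcal/mol. On the height of the climb, the blind forecast of 32.0 kcal/mol for the barrier in electronic energy above the complex of the two partners at B3LYP-D3(BJ)/def2-SVP in the gas phase came out 7.3 kcal/mol too low.

Where on the path does this top lie? The transition state comes at 54% of the stretch of the path in which the bonds change. The blind forecast that the transition state would be central holds: judged by how far the bond changes have come, the transition state is central.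

Which hydrogen goes when? For the pair on H9, N9-H9 is half changed at 45% of the stretch of the path in which the bonds change, and for the pair on H4, C4-H4 is half changed at 56% of that stretch. Turning to the sequence: the blind forecast that N9-H9 would change before C4-H4 along the path has the numbers leaning for it: they put N9-H9 ahead, though not by enough on every measure for a firm call.

As for the number of stages in the passage, the forecast that the path would run in one stage holds: the path runs in one stage.

What remains is the product end, where the same four distances are worth reading again, now with the hydrogens on the triazane side: 98% into the stretch of the path in which the bonds change, the electronic energy at B3LYP-D3(BJ)/def2-SVP in the gas phase stands at 18.7 kcal/mol above the complex of the two partners; N3-H4 is 1.05 Å long (bond order 0.86), N1-H9 is 1.02 Å long (0.88), C4-H4 is 1.86 Å long (0.06), N9-H9 is 1.99 Å long (0.04).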